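`Cl[C:1]#[N+:9][O-:2].c1coc([CH:7]=[S:8])n1`

The ring in which the bonds change has five atoms, C1, N9, O2, C7 and S8, and the step is drawn as `Cl[C:1]#[N+:9][O-:2].c1coc([CH:7]=[S:8])n1>>Cl[C:1]1=[N:9][O:2][C@@H:7](c2ncco2)[S:8]1`.

The step drawn here, read from left to right, is a 1,3-dipolar cycloaddition of a nitrile oxide to a thiocarbonyl group.

What are the two molecules on the left? The nitrile oxide `Cl[C:1]#[N+:9][O-:2]` has a triple bond C1-N9, with the formal positive charge on N9 and the formal negative charge on O2. The second molecule, `c1coc([CH:7]=[S:8])n1`, is a thioaldehyde with a double bond S8-C7.

What stands on the right? There is one molecule, `Cl[C:1]1=[N:9][O:2][C@@H:7](c2ncco2)[S:8]1`, and its five-membered ring contains one sulfur, one oxygen, one nitrogen and two carbons. This product carries no formal charges.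

Which bonds are new? Two bonds form: C1-S8 joins the carbon of the nitrile oxide to the sulfur of the thioaldehyde, and O2-C7 joins the oxygen of the nitrile oxide to the thioaldehyde carbon.

Which bonds are gone? As drawn, no bond between two atoms is lost outright. In the same step, C1-N9 drops to a double bond and S8-C7 drops to a single bond.

What sits at the reacting atoms? C1 carries a chlorine atom. C7 carries a hydrogen atom and an oxazole ring, attached through the ring carbon that lies between its oxygen and nitrogen. In the product, C7 is a stereocentre, drawn in one configuration.

Throughout this class two molecules become one; both reaction energies are taken between the separate, relaxed molecules of the two sides, the reactant side's energy being taken off the product side's; the level is B3LYP-D3(BJ)/def2-SVP in the gas phase, for geometries and harmonic frequencies too; 298.15 K, every species an ideal gas at 1 atm. A correction of +17.0 kcal/mol leads from this step's reaction energy of -43.1 kcal/mol in electronic energy to -26.1 kcal/mol in free energy. By itself the entropy term is +15.4 kcal/mol: of two molecules' translation and rotation only one molecule's is left in the product; the remaining +1.6 kcal/mol of the correction comes from zero-point energy and thermal enthalpy. Over 22,021 computed steps of every class in which two molecules become one (up to 28 non-hydrogen atoms), the median correction is +18.1 kcal/mol, four in five from +16.1 kcal/mol to +19.7 kcal/mol; for a similar step of a class not counted here: add 18.1 kcal/mol to its electronic reaction energy; margin 2.0 kcal/mol. The margin is too narrow for some kinds of joining, though, whose correction is only about 15 kcal/mol. For the 71 steps counted in this class alone the correction has a median of +16.5 kcal/mol and spans +15.3 kcal/mol to +18.0 kcal/mol in four cases of five; the step told here stands inside that range. The class's rule gives a further step's reaction energy in free energy as its electronic reaction energy plus 16.5 kcal/mol, give or take 1.5 kcal/mol, as far as that range reaches from the median; such a margin covers the correction alone and says nothing of how accurate either reaction energy is. On this step the coarser rule gives -25.0 kcal/mol against -26.1 kcal/mol computed: 1.1 kcal/mol apart, inside the coarser rule's margin of 2.0 kcal/mol. By the class's rule the estimate is -43.1 kcal/mol plus 16.5 kcal/mol, or -26.6 kcal/mol: a gap of 0.5 kcal/mol to the computed -26.1 kcal/mol, inside that rule's margin of 1.5 kcal/mol; here the class's rule comes nearer. On the same geometries the more reliable ωB97M-V/def2-TZVP gives this step an electronic reaction energy of -53.3 kcal/mol.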